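`CC[C:1](C)=[N+:7]=[N-:4].CCO[C:2]#[CH:6]`

Let us begin with the ring of atoms in which the bonds change: at the saddle point five reacting atoms, C1, N7, N4, C2 and C6, stand in a ring, and you can find each of them in the reaction as drawn, `CC[C:1](C)=[N+:7]=[N-:4].CCO[C:2]#[CH:6]>>CCO[C:2]1=[CH:6][C@@:1](C)(CC)[N:7]=[N:4]1`. As drawn, from left to right, this step is a 1,3-dipolar cycloaddition of a diazo compound to an alkyne.

What are the two molecules on the left? One is the diazo compound, `CC[C:1](C)=[N+:7]=[N-:4]`. It gives the ring three atoms in a row: C1, N7 and N4. Look at what they bear. C1 carries a methyl group and an ethyl group, N7 carries the formal plus charge, and N4 carries the formal minus charge and no substituent. The other is the alkyne, `[CH:6]#[C:2]OCC`. It gives the ring two atoms, C2 and C6. C2 carries an ethoxy group, joined through its oxygen, and C6 carries one hydrogen.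

Now, which atom meets which? You can read that off the labels of the product, `CCO[C:2]1=[CH:6][C@@:1](C)(CC)[N:7]=[N:4]1`. C1-C6 forms, and N4-C2 forms. So the two ends of the diazo row are tied to the two alkyne carbons, and a ring closes: the carbon with the methyl and ethyl groups goes to the carbon with the hydrogen, and the end nitrogen goes to the carbon with the ethoxy group.

Does any bond break? As drawn, none does. What happens to the bonds already there? C1-N7 drops to a single bond. C6-C2 is a triple bond on the left and a double bond on the right. N7-N4 is drawn as a double bond on both sides of the arrow. The formal charges of the diazo compound are gone from the product.

What does the product bear at these atoms? Walk round its ring from C1 to C6, on to C2, to N4, to N7 and back to C1. C1 now has four different groups: methyl, ethyl, N7 and C6. C6 keeps its hydrogen, C2 keeps its ethoxy group, and N4 and N7 carry no substituent.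

Energies are electronic, at B3LYP-D3(BJ)/def2-SVP in the gas phase, counted from the complex of the two partners; how far a bond has come means the share made of its change in Wiberg bond order between the path's two ends. 14.7 kcal/mol is the barrier, -59.6 kcal/mol the reaction energy. At the saddle point C1-C6 measures 2.25 Å (bond order 0.27) and N4-C2 measures 2.49 Å (bond order 0.19). 22%: so far, on the mean, the two forming bonds have come at the saddle point; over 233 steps of the class, computed alike, the median is 27%, and the middle eight tenths run from 23% to 30%: this step lies at the lower edge of that span, within a point of its end. These steps split at their median reaction energy, -44.0 kcal/mol: the more downhill half has its saddle points at a median of 25%, the other half at 28%: in this class the bonds have come less far at the saddle points of the more downhill steps; this step is of the more downhill half. Three classes computed alike, in the order of their median reaction energies, each with that median and with the median of how far the bonds have come at its saddle points: this step's own class, 233 steps: -44.0 kcal/mol, 27%; 342 steps of the kind a [2+2] cycloaddition of a ketene with a carbonyl compound to a beta-lactone: -30.7 kcal/mol, 34%; 44 steps of the kind a loss of carbon dioxide from a 1,3,4-oxathiazol-2-one to a nitrile sulfide: +8.6 kcal/mol, 62%. On a next step of this step's class allow for 4 points to either side of the class's median: eight of ten or more of its steps lie within that; less far the more downhill that next step is.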